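A: `C[CH2:9][O:12][C:4]1([NH2:5])NO1>>[H]/[N:5]=[C:4]1\NO1.C[CH:9]=[O:12].[H][H]` is the first reaction. Its reactant carries a three-membered ring made of one carbon, one nitrogen and one oxygen. C4 is that ring carbon. Outside the ring, C4 bears two groups: an amino group, whose nitrogen is N5 with H5 on it, and an ethoxy group, bound through O12. C9 is the methylene carbon of the ethoxy group, joined to O12 and to a methyl group. H9 is one of the hydrogens on C9.

B: And the named atoms of the other one?

A: `Cc1cc[nH:11][cH:1]1>>CC1=[C-:1][NH2+:11]C=C1` is the second reaction. The reactant is a pyrrole, a five-membered ring with one nitrogen, and it has a methyl group on a ring carbon. N11 is the ring nitrogen, which bears a hydrogen of its own. C1 is the ring carbon between N11 and the carbon with the methyl group. H1 is the hydrogen on C1.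

B: Back to the ethoxy compound. Which bonds change?

A: H5 leaves N5 and H9 leaves C9: N5-H5 breaks and C9-H9 breaks. The two hydrogens meet, and H5-H9 forms. C4-O12 breaks, which frees the ethoxy fragment from the ring carbon. C9-O12 rises to a double bond, and C4-N5 rises to a double bond.

B: Three bonds break and one forms, then. What is there at the end that was not there at the start?

A: Three molecules. `[H]/[N:5]=[C:4]1\NO1` keeps its ring and now has an imine nitrogen, N5, doubly bonded to C4. `C[CH:9]=[O:12]` is acetaldehyde, with C9 the carbonyl carbon and O12 the carbonyl oxygen. `[H][H]` is dihydrogen, built from H5 and H9.

B: How are these atoms arranged at the transition state?

A: H5, H9, C9, O12, C4 and N5 form a ring of six atoms there.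

B: And the pyrrole?

A: One hydrogen moves to the neighbouring ring atom. C1-H1 breaks and N11-H1 forms. In `CC1=[C-:1][NH2+:11]C=C1` N11 bears two hydrogens and a formal positive charge, while C1 is left bare of hydrogen and has a formal negative charge. The five ring atoms and the methyl group are all still joined in one molecule. At the transition state C1, H1 and N11 form a ring of three atoms.

B: Where are the two alike, going by the drawings?

A: Each starts from a single neutral molecule with a ring that contains nitrogen. In each, a carbon gives up a hydrogen, and a nitrogen takes part in the change.

B: And where do they part?

A: In many places. In the first reaction the nitrogen gives a hydrogen away, and the two departing hydrogens end bonded to each other. In the second reaction the nitrogen receives the hydrogen. The first reaction cuts a carbon-oxygen bond of the skeleton and draws two new double bonds, with neutral products throughout. The second reaction cuts nothing between heavy atoms and ends with two formal charges side by side in the ring. The ring sizes at the two transition states differ too, six atoms against three.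

B: What of the count of molecules?

A: On that count, the first reaction's one reactant molecule ends as three molecules, the second reaction's stays one; in both a hydrogen is among the atoms whose bonds form or break.

B: From where are the barriers counted, and with which method?

A: Each barrier is counted from the minimum at the reactant end of the path; all stand at ωB97M-V/def2-TZVP on geometries from B3LYP-D3(BJ)/def2-SVP in the gas phase.

B: And the terms beyond the electronic energy?

A: The frequencies at B3LYP-D3(BJ)/def2-SVP give the zero-point and thermal terms; the temperature is 298.15 K. For the first reaction, in kcal/mol: 84.9 in electronic energy, 78.4 with zero-point energy, 78.3 as an enthalpy, 78.8 as a free energy (harmonic, 1 atm), 78.6 as a free energy (low modes after Grimme, 1 M). The second reaction's barrier in kcal/mol: electronic energy 88.2; with zero-point energy 84.5; enthalpy 84.5; free energy (harmonic, 1 atm) 84.6; free energy (low modes after Grimme, 1 M) 84.5.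

B: What does zero-point energy do to each barrier?

A: In the calculation, zero-point energy shifts the first reaction's barrier by -6.5 kcal/mol and the second reaction's by -3.7 kcal/mol; 2.8 kcal/mol lies between the two steps, and the lower one is the first reaction's.

B: And the step from enthalpy to free energy?

A: There, from enthalpy to free energy (harmonic, 1 atm) the first reaction's barrier shifts by +0.5 kcal/mol and the second's by +0.1 kcal/mol: the two steps are about the same.

B: Does the change of standard state matter?

A: Moving the standard state from 1 atm to 1 M leaves both free-energy barriers as they are: in each reaction one species goes in and one saddle point comes out.

B: How do the two zero-point steps stand among other computed reactions of their kinds?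

A: Taking each kind in turn, among the 1,588 computed reactions in which one molecule ends as more the zero-point step has a median of -4.2 kcal/mol and its first and last tenth at -6.1 kcal/mol and -2.3 kcal/mol: the first reaction's, -6.5 kcal/mol, lies below the first. Next, among the 5,363 computed reactions in which one molecule stays one the zero-point step has a median of -2.2 kcal/mol and its first and last tenth at -3.9 kcal/mol and -0.9 kcal/mol: the second reaction's, -3.7 kcal/mol, lies between these two tenths.

B: Which barrier is the higher, and by how much?

A: By the computed numbers, the second reaction's barrier is the higher in both: by 3.3 kcal/mol in electronic energy and by 5.9 kcal/mol in free energy (low modes after Grimme, 1 M), a gap wider by 2.6 kcal/mol.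

B: Is this pair's order of zero-point steps a common one?

A: It is: as in 73 of 100 pairs of this kind, the reaction whose molecule ends as more has the lower zero-point step.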